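Start with what the drawing gives you: `CCC[C:12]1=[CH:4][CH2:6][CH2:13][CH:7]=[C:8]1C.Cl[C:11]#[CH:10]>>CCC[c:12]1[cH:4][cH:6][cH:13][cH:7][c:8]1C.Cl[CH:11]=[CH2:10]`. In the ring on the left, H6 sits on C6 and H13 sits on C13, and these two carbons are bonded to each other. C4 is bonded to C6 and to C12, which carries the propyl group. C7 is bonded to C13 and to C8, which carries the methyl group. The drawing has C12-C4 and C7-C8 as double bonds. In the other molecule a triple bond joins C10 and C11; C11 carries the chlorine and C10 carries a hydrogen of its own.

Now compare the two sides of the arrow. H6-C6 breaks and H6-C10 forms. C13-H13 breaks and H13-C11 forms. C6-C13 gains double-bond character, and C10-C11 drops from a triple bond to a double bond. As drawn, from left to right, this step is a transfer of two hydrogens from a cyclohexadiene to an alkyne, drawn as one step.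

How high is the saddle point of this step? And once you have one height, is that the only number you can call its barrier? Let us fix the ground first: unless something else is named, an energy here is an electronic energy at ωB97M-V/def2-TZVP on geometries from B3LYP-D3(BJ)/def2-SVP in the gas phase and a barrier is counted from the separated molecules. On that footing, the calculation gives the step a 32.9 kcal/mol barrier above the separated molecules, in electronic energy at ωB97M-V/def2-TZVP//B3LYP-D3(BJ)/def2-SVP in the gas phase.

What happens when you leave the bare electronic energy behind? The vibrations of each structure enter the count, beginning with their zero-point motion. The step then has a 30.2 kcal/mol barrier above the separated molecules, in electronic energy with zero-point energy at ωB97M-V/def2-TZVP//B3LYP-D3(BJ)/def2-SVP in the gas phase.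

The next kind is enthalpy. The enthalpy of activation is the heat content of the saddle point taken relative to that of the separated molecules, with zero-point and thermal motion included. For this step you get a 29.7 kcal/mol barrier above the separated molecules, in enthalpy at ωB97M-V/def2-TZVP//B3LYP-D3(BJ)/def2-SVP in the gas phase.

And free energy? Take the harmonic treatment of all the vibrations first. The computed value is a 40.7 kcal/mol barrier above the separated molecules, in free energy (harmonic, 1 atm) at ωB97M-V/def2-TZVP//B3LYP-D3(BJ)/def2-SVP in the gas phase.

What about the low modes? Treat them separately and keep the same standard state. The saddle point now stands at a 41.6 kcal/mol barrier above the separated molecules, in free energy (low modes after Grimme, 1 atm) at ωB97M-V/def2-TZVP//B3LYP-D3(BJ)/def2-SVP in the gas phase.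

One choice remains on our list, the standard state. Switch it and return to the harmonic vibrations. You now read a 38.8 kcal/mol barrier above the separated molecules, in free energy (harmonic, 1 M) at ωB97M-V/def2-TZVP//B3LYP-D3(BJ)/def2-SVP in the gas phase. Bring the low-mode treatment back at this standard state. The step then has a 39.7 kcal/mol barrier above the separated molecules, in free energy (low modes after Grimme, 1 M) at ωB97M-V/def2-TZVP//B3LYP-D3(BJ)/def2-SVP in the gas phase.

Where does the step lead, once the saddle point is passed? The geometry level has a reaction energy that comes to -64.3 kcal/mol between the minima at the two ends of the path, in electronic energy at B3LYP-D3(BJ)/def2-SVP in the gas phase. The step shows a reaction energy that comes to -59.7 kcal/mol between the minima at the two ends of the path, in electronic energy at ωB97M-V/def2-TZVP//B3LYP-D3(BJ)/def2-SVP in the gas phase.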